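Start with the groups on and next to the reacting atoms in this reaction: `C[S@:7](=[O:6])[C:3](C)(C)[CH2:8]c1c(F)c(F)c(F)c(F)c1F>>C[S:7][OH:6].C[C:3](C)=[CH:8]c1c(F)c(F)c(F)c(F)c1F`. As drawn, from left to right, this step is a sulfoxide syn elimination. The reactant is a sulfoxide. Its sulfur, S7, carries a methyl group, the oxygen O6 and the carbon C3, and the drawing fixes the configuration at this sulfur. C3 carries two methyl groups besides S7 and C8. C8 is a methylene carbon: it carries H8, a second hydrogen and a pentafluorophenyl group, a benzene ring with fluorine on all five free positions. Along the chain H8, C8, C3, S7, O6, the hydrogen and the oxygen stand at the two ends. H8 passes from C8 to O6: the H8-O6 bond forms and the C8-H8 bond breaks. The C3-S7 bond breaks as well, and the molecule comes apart into two products. C8-C3 rises to a double bond. The sulfur-oxygen link is drawn double on the left of the arrow and single on the right. One product is a small molecule: a methyl group on sulfur, the sulfur on oxygen, the oxygen on H8. The other product is an alkene with two methyl groups on C3 and, on C8, one hydrogen and the pentafluorophenyl group. The level is B3LYP-D3(BJ)/def2-SVP throughout, and the kind of energy is electronic; a barrier is counted from the reactant at its lowest located minimum; no structure was relaxed in a solvent model: each such model acts on the gas-phase geometries as they are. From a conductor-like polarizable continuum model of acetonitrile to the SMD (solvation model based on density) continuum model of acetonitrile this step's barrier goes from 23.9 kcal/mol to 23.3 kcal/mol: a change of -0.6 kcal/mol. In the class as counted, 96 steps, the same change of model shifts the barrier by -0.8 kcal/mol in the median, and by -1.0 kcal/mol to -0.4 kcal/mol in eight of ten; this step, itself counted, lies within that span. As for a further step of this class, take 0.8 kcal/mol off its barrier in the conductor-like model of acetonitrile to estimate the one in the SMD model of acetonitrile, the margin being 0.4 kcal/mol (so far does the span reach from its median); the margin takes up the spread of the shift: how near a continuum model comes to a real solvent is another matter. For the step at hand, 23.9 kcal/mol less 0.8 kcal/mol gives 23.1 kcal/mol; the calculation in the SMD model of acetonitrile gives 23.3 kcal/mol, a distance of 0.2 kcal/mol, inside the margin; had nothing been taken off, 0.6 kcal/mol would lie between the two. On the same geometries the more reliable ωB97M-V/def2-TZVP puts this step's gas-phase barrier 12.8 kcal/mol higher than B3LYP-D3(BJ)/def2-SVP does.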